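Which groups sit on the reacting atoms of `c1ccc([C:3]#[N+:2][CH2-:9])cc1.C1COC([C:5]#[CH:4])O1>>c1ccc([C:3]2=[N:2][CH2:9][CH:4]=[C:5]2C2OCCO2)cc1`? A phenyl ring stands on C3, which is triple-bonded to N2. N2 carries the positive formal charge, and next to it C9 is a methylene end with the negative one. In the other partner C4 bears one hydrogen, and C5 bears a ring through the carbon between its two oxygens. That ring is five-membered.

The step drawn here, read from left to right, is a 1,3-dipolar cycloaddition of a nitrile ylide to an alkyne.

What must change? Two bonds form, C3-C5 and C9-C4. The C5-C4 link, triple in the alkyne partner, is drawn double in the product, and so is the C3-N2 link, triple in the ylide. The product carries a new five-membered ring with one nitrogen in it.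

What should the structures mean for the height of the barrier? The forecaster judged the ylide to be highly reactive toward alkynes. It expected the phenyl on C3 to temper that reactivity somewhat by spreading out the dipole. It thought the ring on C5 should change the barrier only slightly.

And what should the step release? The forecaster reasoned that two strong new sigma bonds and a conjugated cyclic imine should make it strongly favourable. It expected the loss of phenyl conjugation with the dipole to give some of that back.

How high is the barrier, then? Barriers are counted from the complex of the two partners; unless something else is named they are given in electronic energy, in the gas phase, at ωB97M-V/def2-TZVP//B3LYP-D3(BJ)/def2-SVP. The climb to the saddle point is a barrier in electronic energy above the complex of the two partners at ωB97M-V/def2-TZVP//B3LYP-D3(BJ)/def2-SVP in the gas phase that comes to 7.8 kcal/mol. On that height, the blind forecast of 9.0 kcal/mol for the barrier in electronic energy above the complex of the two partners at ωB97M-V/def2-TZVP//B3LYP-D3(BJ)/def2-SVP in the gas phase was 1.2 kcal/mol too high, which counts as a hit.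

What happens to this height in other kinds of energy? Zero-point energy comes first, with a barrier in electronic energy with zero-point energy above the complex of the two partners at ωB97M-V/def2-TZVP//B3LYP-D3(BJ)/def2-SVP in the gas phase that comes to 8.2 kcal/mol. Enthalpy is next, with a barrier in enthalpy above the complex of the two partners at ωB97M-V/def2-TZVP//B3LYP-D3(BJ)/def2-SVP in the gas phase that comes to 7.2 kcal/mol. The calculation then arrives at a barrier in free energy (harmonic, 1 atm) above the complex of the two partners at ωB97M-V/def2-TZVP//B3LYP-D3(BJ)/def2-SVP in the gas phase that comes to 11.7 kcal/mol. The other standard state brings a barrier in free energy (harmonic, 1 M) above the complex of the two partners at ωB97M-V/def2-TZVP//B3LYP-D3(BJ)/def2-SVP in the gas phase that comes to 11.7 kcal/mol.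

The treatment of low modes after Grimme gives each vibration an entropy between that of a harmonic oscillator and that of a free rotor, closer to the rotor the softer the vibration, while zero-point energy and enthalpy stay harmonic. That treatment gives a barrier in free energy (low modes after Grimme, 1 atm) above the complex of the two partners at ωB97M-V/def2-TZVP//B3LYP-D3(BJ)/def2-SVP in the gas phase that comes to 9.9 kcal/mol. Its counterpart at the other standard state is a barrier in free energy (low modes after Grimme, 1 M) above the complex of the two partners at ωB97M-V/def2-TZVP//B3LYP-D3(BJ)/def2-SVP in the gas phase that comes to 9.9 kcal/mol.

What do other levels give on the same structures? On the geometries optimised at B3LYP-D3(BJ)/def2-SVP, the saddle point's and those of the minima on both sides, the barrier in electronic energy above the complex of the two partners in the gas phase comes to 6.3 kcal/mol at B3LYP-D3(BJ)/def2-SVP, 8.0 kcal/mol at M06-2X/def2-TZVP, 5.1 kcal/mol at PBE0-D3(BJ)/def2-SVP and 7.8 kcal/mol at ωB97M-V/def2-TZVP. Set against B3LYP-D3(BJ)/def2-SVP, M06-2X/def2-TZVP//B3LYP-D3(BJ)/def2-SVP raises the barrier, counted from the complex of the two partners, by 1.7 kcal/mol, both in electronic energy in the gas phase. For the remaining level, set against B3LYP-D3(BJ)/def2-SVP, PBE0-D3(BJ)/def2-SVP//B3LYP-D3(BJ)/def2-SVP lowers the barrier, counted from the complex of the two partners, by 1.2 kcal/mol, both in electronic energy in the gas phase.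

Where does the step lead? The path ends with a reaction energy of -90.9 kcal/mol in electronic energy between the minima at the two ends of the path at B3LYP-D3(BJ)/def2-SVP in the gas phase. The calculation also gives a reaction energy of -95.1 kcal/mol in electronic energy between the minima at the two ends of the path at ωB97M-V/def2-TZVP//B3LYP-D3(BJ)/def2-SVP in the gas phase. The blind forecast of -62.0 kcal/mol for the reaction energy in electronic energy between the minima at the two ends of the path at ωB97M-V/def2-TZVP//B3LYP-D3(BJ)/def2-SVP in the gas phase was 33.1 kcal/mol too high.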